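`Cl[c:8]1o[cH:3][cH:1][cH:2]1.CO/[CH:6]=[CH:5]/C#N`

Notes on the furan series, written so I can reread them later. Start with the drawing. The dienophile is the same in all four: `CO/[CH:6]=[CH:5]/C#N`, an alkene with a methoxy group on C6 and a cyano group on C5. Each of those two carbons carries one hydrogen as well. The diene is a furan with one group on C8, a carbon next to the ring oxygen. The other carbon next to that oxygen, C3, carries a hydrogen and nothing else. C1 and C2 sit between them, each with a hydrogen, C2 joined to C8 and C1 joined to C3. That puts the varied group directly on a reacting atom, with no spacer between it and the bond that has to form there.

The four dienes: the chloro member starts from `Cl[c:8]1[cH:2][cH:1][cH:3]o1`, the methoxy member from `CO[c:8]1[cH:2][cH:1][cH:3]o1`, the bromo member from `Br[c:8]1[cH:2][cH:1][cH:3]o1` and the methylthio member from `CS[c:8]1[cH:2][cH:1][cH:3]o1`. As drawn they fall into two pairs. In the chloro and bromo members a single halogen atom is bonded to C8 and the group ends there. In the methoxy and methylthio members C8 is bonded to an atom that in turn carries a methyl group, oxygen in one case and sulfur in the other. C8 also holds the ring oxygen in every member, which gives C8 two oxygen neighbours in the methoxy member.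

The bond changes are shared by all four; written out for the chloro member: `Cl[c:8]1o[cH:3][cH:1][cH:2]1.CO/[CH:6]=[CH:5]/C#N>>CO[C@H:6]1[C@H:3]2O[C@:8](Cl)([CH:2]=[CH:1]2)[C@@H:5]1C#N`. Two bonds form, C8-C5 and C3-C6. C5-C6 drops to a single bond. In the furan, C8-C2 and C1-C3 drop to single bonds, and C2-C1 rises to a double bond. Counting the reacting atoms C8, C2, C1, C3, C6 and C5 gives a ring of six atoms at the transition state. The product, `CO[C@H:6]1[C@@H:3]2[CH:1]=[CH:2][C@@:8](Cl)(O2)[C@@H:5]1C#N` in the chloro member, has the ring oxygen as a bridge between C3 and C8, and the varied group stays on C8.

Before any numbers, the reasoning from the structures alone. The forecaster pictured positive character developing on the furan fragment at C8 and the ring oxygen. It reasoned that the group on C8 would control the barrier through how well it would feed electron density into the furan and stabilize that character. The forecaster expected that the methoxy group would give the lowest barrier as the strongest lone-pair donor of the set. Sulfur's lone pairs should overlap poorly with the carbon framework, but sulfur should still stabilize an adjacent partial positive charge well. The forecaster reasoned that the methylthio member would come next. The halogens should withdraw inductively and leave the furan less nucleophilic. Bromine should pay a smaller inductive penalty than chlorine and should sit slightly below it. Chlorine should give the highest barrier of the four.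

Time for energies. What follows is electronic energy at ωB97M-V/def2-TZVP on geometries from B3LYP-D3(BJ)/def2-SVP in the gas phase wherever nothing else is named, with each barrier counted from the separated molecules. Each member's transition state is the endo one; the exo paths are not compared here. The blind forecast that the barriers would rise in the order the methoxy member, the methylthio member, the bromo member and the chloro member holds as far as the calculation tells them apart: in rising order of the barrier in electronic energy above the separated molecules at ωB97M-V/def2-TZVP//B3LYP-D3(BJ)/def2-SVP in the gas phase: the methoxy member, 23.6 kcal/mol; the methylthio member, 25.7 kcal/mol, and the chloro member, 26.4 kcal/mol, and the bromo member, 26.5 kcal/mol, about the same. The four barriers cover a range of 2.9 kcal/mol between the lowest and the highest value of the barrier in electronic energy above the separated molecules at ωB97M-V/def2-TZVP//B3LYP-D3(BJ)/def2-SVP in the gas phase in the series.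

What else changes from member to member? One quantity at a time, and the reaction energy goes next. In rising order of the reaction energy in electronic energy between the separate, relaxed molecules of the two sides at ωB97M-V/def2-TZVP//B3LYP-D3(BJ)/def2-SVP in the gas phase: the methoxy member, -11.7 kcal/mol; the chloro member, -10.3 kcal/mol, and the bromo member, -10.2 kcal/mol, and the methylthio member, -9.5 kcal/mol, about the same.

Now the transition state itself. The charges are IAO charges and the bond orders are of Wiberg's kind, in the IAO basis, at B3LYP-D3(BJ)/def2-SVP. The transition state is central in all four members. How long are the forming bonds there? Take C3-C6, at the carbon with the hydrogen. In rising order of the length of C3-C6 at the transition state: the methylthio member, 1.85 Å, and the methoxy member, 1.87 Å, about the same; the bromo member, 1.95 Å, and the chloro member, 1.95 Å, about the same. Then the bond at the carbon carrying the varied group. In rising order of the length of C8-C5 at the transition state: the bromo member, 2.22 Å, and the chloro member, 2.22 Å, about the same; the methylthio member, 2.32 Å, and the methoxy member, 2.33 Å, about the same.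

Can the two bonds be set against each other inside one member? For the pair with a methyl on the linking atom, yes: at the transition state of the methoxy member, C3-C6 is further along than C8-C5, and at the transition state of the methylthio member, C3-C6 is further along than C8-C5. The halogen pair has its own two distances: C8-C5 at the transition state of the bromo member, 2.22 Å, is longer than C3-C6, 1.95 Å, and C3-C6 at the transition state of the chloro member, 1.95 Å, is shorter than C8-C5, 2.22 Å.

One more quantity: charge, starting at the carbon that holds the cyano group. In rising order of the charge on C5 at the transition state: the methoxy member, -0.33 e; the methylthio member, -0.30 e; the bromo member, -0.27 e, and the chloro member, -0.27 e, about the same. Next comes the carbon that holds the varied group, taken pair by pair as drawn. A lone halogen atom there goes with 0.17 e on C8 at the transition state of the chloro member and 0.12 e on C8 at the transition state of the bromo member. A linking atom that carries a methyl group goes with 0.41 e on C8 at the transition state of the methoxy member and 0.10 e on C8 at the transition state of the methylthio member.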